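Begin with what the drawing settles. `CC(=O)[C:9]([CH:6]=[CH2:2])=[CH2:8].CC/[CH:7]=[N:3]/C>>CC[C@H:7]1[CH2:2][CH:6]=[C:9](C(C)=O)[CH2:8][N:3]1C` joins the imine `CC/[CH:7]=[N:3]/C` to the diene `[CH2:2]=[CH:6][C:9](=[CH2:8])C(C)=O`. The bond C2-C7 forms and the bond C8-N3 forms. The product `CC[C@H:7]1[CH2:2][CH:6]=[C:9](C(C)=O)[CH2:8][N:3]1C` holds a ring of six atoms. Which groups sit on those atoms? C7 bears the ethyl group, N3 bears a methyl group, and C2 and C8 are bare methylene ends of the diene. The acetyl group stands on C9, which forms no new bond and is next to C8. In the bromo member, `C=CC(=C)Br` carries bromine on that same atom, and the imine stays as it was.

What should this one change do to the barrier? The forecaster reasoned that the imine nitrogen would be a fairly good donor and that the pairing would work best with an electron-poor diene. It expected the acetyl carbonyl to lower the empty orbital of the diene and to concentrate that orbital at C8 for attack by N3. The forecaster judged bromine a weaker activator since its lone pairs would push density back into the diene. The forecaster concluded that the acetyl member would have the lower barrier, and it guessed a size for the gap.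

Unless the sentence names something else, read every energy as electronic energy at ωB97M-V/def2-TZVP on geometries from B3LYP-D3(BJ)/def2-SVP in the gas phase and every barrier as measured from the separated molecules. Each member's transition state is the endo one; the exo paths are not compared here. On the order of the two members, the blind forecast that the acetyl member would have the lower barrier holds: the barrier in electronic energy above the separated molecules at ωB97M-V/def2-TZVP//B3LYP-D3(BJ)/def2-SVP in the gas phase for the acetyl member, 17.8 kcal/mol, is lower than that for the bromo member, 26.6 kcal/mol. The blind forecast of 2.0 kcal/mol for the gap by which the acetyl member would lie below the other, both barriers taken in electronic energy above the separated molecules at ωB97M-V/def2-TZVP//B3LYP-D3(BJ)/def2-SVP in the gas phase, came out 6.8 kcal/mol too small. Stated from one member to the other, the barrier in electronic energy above the separated molecules at ωB97M-V/def2-TZVP//B3LYP-D3(BJ)/def2-SVP in the gas phase of the acetyl member lies 8.8 kcal/mol below that of the bromo member.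

What has to be known next is how each transition state is built. By bond order is meant the Wiberg bond order in the IAO basis, at B3LYP-D3(BJ)/def2-SVP. The bond to test is the one at the atom beside the changed group, C8-N3. The share of its change in bond order that C8-N3 has made at the transition state of the acetyl member, 59%, is larger than that at the transition state of the bromo member, 45%. And at the other end of the diene, what of C2-C7? The share of its change in bond order that C2-C7 has made at the transition state of the bromo member, 36%, is larger than that at the transition state of the acetyl member, 9%. Within the acetyl member, how do the two bonds stand against each other? At the transition state of the acetyl member, C2-C7 is less advanced than C8-N3.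

Two summary measures remain, and each needs checking. What of the mean share? The mean share of their change in bond order that the two forming bonds have made at the transition state of the acetyl member, 34%, is smaller than that at the transition state of the bromo member, 40%. How evenly do the two bonds run? The synchronicity at the transition state of the bromo member, 0.89, is larger than that at the transition state of the acetyl member, 0.26. Where does each transition state stand on the path? The transition state of the bromo member is central, and the transition state of the acetyl member is early. Where does the step end? The reaction energy in electronic energy between the separate, relaxed molecules of the two sides at ωB97M-V/def2-TZVP//B3LYP-D3(BJ)/def2-SVP in the gas phase for the acetyl member, -37.5 kcal/mol, is lower than that for the bromo member, -34.1 kcal/mol. How far does the gap hang on the method? The barrier in electronic energy above the separated molecules at B3LYP-D3(BJ)/def2-SVP in the gas phase for the bromo member, 20.6 kcal/mol, is higher than that for the acetyl member, 12.0 kcal/mol.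

Does the share made by C8-N3 go along with the barrier here?

In this pair the lower barrier in electronic energy above the separated molecules at ωB97M-V/def2-TZVP//B3LYP-D3(BJ)/def2-SVP in the gas phase goes with the larger share of its change in bond order that C8-N3 has made at the transition state.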